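What actually changes between these two molecules in this step, and how much can I lean on a single barrier for it?

Begin with the groups on and next to the reacting atoms, as drawn in `[CH3:9][OH:4].FC[CH:1]=[O:2]>>[CH2:9]=[O:4].FC[CH2:1][OH:2]`. As drawn, from left to right, this step is an uncatalysed transfer of two hydrogens from an alcohol to a carbonyl group.

The alcohol is methanol, `[CH3:9][OH:4]`. Its carbon, C9, carries three hydrogens, one of them named H9, and a single bond to O4; O4 carries H4 and is bonded to nothing else besides C9. The hydroxyl group is therefore the one substituent on C9, and no further carbon stands next to it.

The carbonyl partner is fluoroacetaldehyde, `FC[CH:1]=[O:2]`. C1 is double-bonded to O2 and carries one hydrogen of its own and a fluoromethyl group. The fluorine therefore stands on the carbon next to C1, two bonds from C1 and three from O2. O2 carries no hydrogen and is bonded to C1 alone.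

Now the changes. H9 leaves C9 for C1: the H9-C9 bond breaks and the H9-C1 bond forms. H4 leaves O4 for O2: the O4-H4 bond breaks and the H4-O2 bond forms. Between the heavy atoms, C9-O4 rises to a double bond and C1-O2 drops to a single bond. The fluorine stays on its carbon, and no bond forms between a heavy atom of one molecule and a heavy atom of the other.

The products are formaldehyde, `[CH2:9]=[O:4]`, in which C9 now bears two hydrogens and a double bond to O4, and the new alcohol `FC[CH2:1][OH:2]`, in which C1 now bears the former H9 and O2 bears the former H4 as a new hydroxyl group.

The geometries come from B3LYP-D3(BJ)/def2-SVP; the barriers, electronic energies in the gas phase, count from the separated molecules. 19.6 kcal/mol at B3LYP-D3(BJ)/def2-SVP, 29.0 kcal/mol at ωB97M-V/def2-TZVP: this step's barrier moves by +9.4 kcal/mol between the two. Eight of ten of the 123 steps of its class computed alike show a move between +8.6 kcal/mol and +10.0 kcal/mol, with a median of +9.2 kcal/mol: this step lies inside that span. In eight of ten or more of these steps the class's median, added to the barrier at B3LYP-D3(BJ)/def2-SVP, gave the barrier at ωB97M-V/def2-TZVP to within 0.8 kcal/mol: on a next step of the class computed alike allow for that much. For this step too the sum came within the allowance: 28.8 kcal/mol, 0.2 kcal/mol from its barrier at ωB97M-V/def2-TZVP; with nothing added the two barriers lie 9.4 kcal/mol apart; this step is itself among the 123 steps counted.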